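Start with what the forecaster could see, and what it could not. It had the drawn structures, the list of bonds that change, the level and the medium. It had no number from the calculation. You can put yourself in the same position. The reactant is `C[C:4](=O)[N:5](C)[O:9][NH2:7]`. An acetyl group hangs on N5, N5 also bears a methyl group and O9, and O9 carries the amino nitrogen N7 with H7 on it. The products are `[H]/[N:7]=[O+:9]/[N-:5]C` and `C[CH:4]=O`.

What has to happen? C4-H7 forms. N5-C4 breaks, and N7-H7 breaks. Count round the reacting atoms, C4, N5, O9, N7 and H7, and you have a ring of five atoms at the transition state.

How did the forecast run from there? The forecaster reasoned that C4 would take up H7 only once the amide link to N5 had largely been given up. It thought that parting with a hydrogen on N7 while a charge-separated fragment is made should be costly. The forecaster expected that fragment to lie above the reactant in energy. From both points the forecaster concluded that the transition state would come late. It also expected a high barrier. At the transition state it expected the new bond to H7 to be still stretched and the bond from C4 to N5 to be clearly lengthened.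

Now to the optimised structure, bond by bond. Where is the hydrogen? At the saddle point you find C4-H7 at 1.28 Å at the transition state, on the way to C4-H7 at 1.12 Å at the product end of the path. The blind forecast of 1.35 Å for C4-H7 at the transition state was 0.07 Å too long, which counts as a hit. And the amide bond? It starts as N5-C4 at 1.39 Å at the reactant end of the path, and the saddle point has N5-C4 at 2.06 Å at the transition state. For this second length, the forecast of 1.90 Å for N5-C4 was 0.16 Å too short. The bond that gives up the hydrogen appears as N7-H7 at 1.44 Å.

How far along are these bonds? A word on terms comes here: by bond order is meant the Wiberg bond order in the IAO basis, by charge the IAO charge, at B3LYP-D3(BJ)/def2-SVP. In that measure C4-H7 stands at 61% of its change in bond order at the transition state, N5-C4 stands at 69% of its change in bond order and N7-H7 stands at 60% of its change in bond order. Over the set, the three forming and breaking bonds have made 63% of their change in bond order on average. On the position along the path, the blind forecast that the transition state would be late holds: the transition state is late.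

What moves in the imaginary mode? The structure has a single imaginary frequency of 924i cm-1. In it N7-H7 makes up 55% of the stretching of the three forming and breaking bonds in the imaginary mode, C4-H7 makes up 43% of the stretching of the three forming and breaking bonds in the imaginary mode and N5-C4 makes up 2% of the stretching of the three forming and breaking bonds in the imaginary mode.

That leaves the energies, and you need the convention for them: barriers are counted from the minimum at the reactant end of the path; unless something else is named they are given in electronic energy, in the gas phase, at ωB97M-V/def2-TZVP//B3LYP-D3(BJ)/def2-SVP. The two ends of the path are separated by a reaction energy in electronic energy between the minima at the two ends of the path at ωB97M-V/def2-TZVP//B3LYP-D3(BJ)/def2-SVP in the gas phase that comes to 68.1 kcal/mol. How high is the climb? The calculation gives a barrier in electronic energy above the minimum at the reactant end of the path at ωB97M-V/def2-TZVP//B3LYP-D3(BJ)/def2-SVP in the gas phase that comes to 84.8 kcal/mol. The blind forecast of 49.0 kcal/mol for the barrier in electronic energy above the minimum at the reactant end of the path at ωB97M-V/def2-TZVP//B3LYP-D3(BJ)/def2-SVP in the gas phase was 35.8 kcal/mol too low.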